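`O=[C:2]1[O:4][C@H:10]2[CH:9]=[CH:8][C@:7]1(Cl)[C:6](C1CC1)=[CH:3]2>>O=[C:2]=[O:4].Cl[c:7]1[cH:8][cH:9][cH:10][cH:3][c:6]1C1CC1`

`CC(C)(C)[C:6]1=[CH:3][C@@H:10]2[O:4][C:2](=O)[C@@:7]1(Cl)[CH:8]=[CH:9]2>>O=[C:2]=[O:4].CC(C)(C)[c:6]1[c:7](Cl)[cH:8][cH:9][cH:10][cH:3]1`

The pair shown is made of two reactions of a single class: from left to right as drawn, a retro-Diels-Alder loss of carbon dioxide from the bicyclic adduct of a 2-pyrone and an alkyne each time.

The cyclopropyl member and the tert-butyl member share one skeleton on the left-hand side: the bridgehead C7, which bears chlorine, and the bridgehead C10, which bears hydrogen, are joined by the lactone bridge through C2 and O4, by the C8-C9 double bond and by the C6-C3 double bond. On the right-hand side of each reaction stand two molecules: carbon dioxide, which holds C2 and O4, and a benzene ring built from C7, C8, C9, C10, C3 and C6, with chlorine on C7. The bonds C7-C2 and C10-O4 are gone on the right-hand side, and no pair of atoms unbonded on the left is bonded there. O4-C2 rises to a double bond. C7-C8, C7-C6, C9-C10 and C10-C3, drawn single on the left, gain double-bond character as ring bonds of the benzene, where C8-C9 and C6-C3, drawn double on the left, also stand as ring bonds.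

The one group that is changed stands on C6: a cyclopropyl group in the cyclopropyl member, a tert-butyl group in the tert-butyl member. On the left-hand side, C6 is a doubly bonded bridge carbon next to C7, the bridgehead that loses C7-C2, and two bonds away from C10, the bridgehead that loses C10-O4. On the right-hand side, the group is on C6 of the benzene ring, next to the chlorine-bearing C7.

Structures are not part of the comparison: reactants and products are the gas-phase ones in both media; for both members the reaction energy is taken between the separate, relaxed molecules of the two sides, right-hand side less left-hand side; the reaction energies compared are electronic ones, from the single level B3LYP-D3(BJ)/def2-SVP; reaction energies are ranked with their signs, the more negative being the lower, and not ranked at 1.0 kcal/mol or less apart.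

In the gas phase the reaction energy of the cyclopropyl member is -50.3 kcal/mol and that of the tert-butyl member -49.1 kcal/mol: a difference of 1.2 kcal/mol, and the cyclopropyl member lies lower.

In a conductor-like polarizable continuum model of acetonitrile the cyclopropyl member shows a reaction energy of -47.0 kcal/mol, the tert-butyl member one of -45.9 kcal/mol, so that the cyclopropyl member lies 1.1 kcal/mol lower.

The difference, the tert-butyl member's reaction energy less the cyclopropyl member's, is itself a reaction energy: that of a formal exchange, the tert-butyl member's reaction run forwards and the cyclopropyl member's run backwards.

As the medium changes, the cyclopropyl member's reaction energy shifts by +3.3 kcal/mol, the tert-butyl member's by +3.2 kcal/mol: the difference goes from +1.2 kcal/mol to +1.1 kcal/mol, a change of 0.1 kcal/mol.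

The count for this class covers 326 pairs built from 245 reactions: 0.3 kcal/mol is the median size of a difference's change, 3.1 kcal/mol that of a reaction energy's shift; in eight pairs out of ten the change is 0.5 kcal/mol or less; 247 pairs can be ranked in the gas phase, and in the conductor-like model of acetonitrile the ranking is unchanged in 234, reversed in none and lost, as too close, in 13; this pair was itself counted.

On a further pair from this class, carry the difference in the gas phase over unchanged; eight times out of ten the difference in the conductor-like model of acetonitrile lies within 0.5 kcal/mol of that; the ranking is kept in 234 of 247 ranked pairs; the 0.3 kcal/mol of a difference compares with 3.1 kcal/mol for a reaction energy on its own: at least double; the accuracy of the continuum model is not what these counts test.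

The rule, applied to this pair, misses by 0.1 kcal/mol, within the 0.5 kcal/mol allowed; and the cyclopropyl member keeps the lower reaction energy from the gas phase to the conductor-like model of acetonitrile.

How often such an estimate holds was counted on some computed cases of the class; for further cases it may hold less often.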